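`N#Cc1cccc([B:3](c2cccc(C#N)c2)[CH2:7][C:1]#[N:6])c1`

On the board we have a three-coordinate boron, B3, carrying two meta-cyanophenyl rings and a cyanomethyl group. Next to boron sits the methylene carbon C7. C7 is joined to the nitrile carbon C1, and C1 carries N6 through a triple bond. Let us write the step out in full: `N#Cc1cccc([B:3](c2cccc(C#N)c2)[CH2:7][C:1]#[N:6])c1>>N#Cc1cccc([B:3](c2cccc(C#N)c2)[N:6]=[C:1]=[CH2:7])c1`. The step drawn here, read from left to right, is a 1,3 shift of boron from carbon to nitrogen in alpha-boryl nitriles.

We read the changes off the drawing. B3-N6 forms and B3-C7 breaks. C1-N6 is drawn triple on the left and double on the right, and C7-C1 is drawn single on the left and double on the right. Both aryl rings stay on B3 on each side of the arrow.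

What should we expect from these structures alone? The forecaster reasoned that the empty p orbital on boron would attract the lone pair on N6. It reasoned that the two meta-cyanophenyl rings would make boron more acidic and that N6 would therefore begin bonding ahead of the loss of B3-C7. So B3-N6 would develop first, with B3-C7 breaking behind it. The forecaster expected a single concerted passage through one transition state with no intermediate. The forecaster judged that both bonds would be well along at the saddle and that the product would differ only moderately in energy from the reactant. The transition state should then stand at about the midpoint, neither early nor late. The forecaster reasoned that the cost of distorting the linear nitrile would be partly offset by the new boron-nitrogen interaction and that the shift would be fairly facile.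

Now we walk the path, and first a word on conventions: energies are given in electronic energy at B3LYP-D3(BJ)/def2-SVP in the gas phase and a barrier is counted from the minimum at the reactant end of the path, unless something else is named. Likewise, by bond order is meant the Wiberg bond order in the IAO basis, by charge the IAO charge.

Where does the transition state lie? 50% of the stretch of the path in which the bonds change lies before the transition state. Let us look at B3-N6 and B3-C7 there: 50% of the way along the stretch of the path in which the bonds change, the electronic energy at B3LYP-D3(BJ)/def2-SVP in the gas phase lies 26.3 kcal/mol above the minimum at the reactant end of the path; B3-N6 measures 1.69 Å (bond order 0.61), B3-C7 measures 2.05 Å (0.45).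

For the height of the climb, the computed path has a 25.1 kcal/mol barrier in electronic energy above the minimum at the reactant end of the path at ωB97M-V/def2-TZVP//B3LYP-D3(BJ)/def2-SVP in the gas phase. Beside it stands a 26.3 kcal/mol barrier in electronic energy above the minimum at the reactant end of the path at B3LYP-D3(BJ)/def2-SVP in the gas phase. The blind forecast of 21.0 kcal/mol for the barrier in electronic energy above the minimum at the reactant end of the path at B3LYP-D3(BJ)/def2-SVP in the gas phase turned out 5.3 kcal/mol too low.

On the place of the saddle point, the blind forecast that the transition state would be central holds: at the transition state the two forming and breaking bonds stand, on average, at 54% of their change in bond order; under 40% counts as early and over 60% as late, so it is central; the per cent of the stretch measures something else, the place on the way.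

Do B3-N6 and B3-C7 change together or one after the other? B3-N6 is half changed at 51% of the stretch of the path in which the bonds change, and B3-C7 is half changed at 46% of that stretch. The blind forecast that B3-N6 would change before B3-C7 along the path stays open: the calculation does not settle it. The forecast that the path would run in one stage holds: along the path the bonds change in one stage.

Then we return to B3-N6 and B3-C7: 99% of the way along the stretch of the path in which the bonds change, the electronic energy at B3LYP-D3(BJ)/def2-SVP in the gas phase lies 10.3 kcal/mol above the minimum at the reactant end of the path; B3-N6 measures 1.47 Å (bond order 1.00), B3-C7 measures 3.11 Å (0.04). The point at 99% of that stretch is not the path's end: its energy stands 19.1 kcal/mol above the minimum at the product end of the path. The calculation gives a reaction energy that comes to -8.8 kcal/mol in electronic energy between the minima at the two ends of the path at B3LYP-D3(BJ)/def2-SVP in the gas phase.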